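Read from the drawing, `CC(C)(C)[C@H:4]1[CH:9]=[CH:7][CH2:3][C:6](=O)[O:1]1>>CC(C)(C)/[CH:4]=[CH:9]/[CH:7]=[CH2:3].O=[C:6]=[O:1]` puts a tert-butyl group and one hydrogen on C4, a carbonyl oxygen on C6 and two hydrogens on C3. As drawn, from left to right, this step is a retro-hetero-Diels-Alder loss of carbon dioxide from a 3,6-dihydro-2-pyranone to a diene. The reactant is a six-membered ring of five carbons and one oxygen: O1 is bonded to C4 and to C6, C6 to C3, C3 to C7, C7 to C9 by the ring's double bond, and C9 to C4. C4 is the ring's one stereocentre. Two molecules stand on the product side. One is carbon dioxide, with C6 as its central carbon between O1 and the carbonyl oxygen of the reactant. The other is an open-chain diene whose four chain carbons run C4, C9, C7, C3, with the tert-butyl group at C4 and a methylene end at C3. The tert-butyl group and C7 are drawn trans across C4-C9, and C4 is no longer a stereocentre. Two bonds break: C3-C6 and C4-O1. No bond forms between atoms that are unbonded in the reactant. C3-C7 rises to a double bond, C4-C9 rises to a double bond, and C7-C9 drops to a single bond. O1-C6 rises to a double bond. The comparison is of electronic energies in the gas phase; both levels are run on one set of geometries, from B3LYP-D3(BJ)/def2-SVP; by reaction energy is meant the difference between the separate, relaxed molecules of the two sides. From B3LYP/def2-SVP to B3LYP-D3(BJ)/def2-SVP this step's reaction energy goes from -3.1 kcal/mol to 3.8 kcal/mol; the shift is +6.9 kcal/mol; so the reaction energy changes sign with the level. Among the 492 steps counted for this class, the median shift is +4.3 kcal/mol, with eight of ten between +3.6 kcal/mol and +5.9 kcal/mol; this step is among those counted and lies over that span. Given a further step of the class, the reaction energy at B3LYP-D3(BJ)/def2-SVP is estimated as the one at B3LYP/def2-SVP plus 4.3 kcal/mol, with a margin of 1.6 kcal/mol, that span's farthest reach from its median; it is the shift's spread that the margin measures: how near either level comes to the true value is another matter. Applied to this step, the rule turns -3.1 kcal/mol into 1.2 kcal/mol (plus 4.3 kcal/mol); the value computed at B3LYP-D3(BJ)/def2-SVP is 3.8 kcal/mol; the difference, 2.6 kcal/mol, is outside the margin.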